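`COC(=O)[CH:1]=[N+:6]=[N-:3].CN(C)[C:8]#[N:4]`

The ring in which the bonds change has five atoms, C1, N6, N3, N4 and C8, and it stands closed on the right of the reaction as drawn: `COC(=O)[CH:1]=[N+:6]=[N-:3].CN(C)[C:8]#[N:4]>>COC(=O)[C@H:1]1[N:6]=[N:3][N:4]=[C:8]1N(C)C`. The step drawn here, read from left to right, is a 1,3-dipolar cycloaddition of a diazo compound to a cyano group.

On the left stand two separate molecules. One is the diazo compound `COC(=O)[CH:1]=[N+:6]=[N-:3]`, methyl diazoacetate, with the chain C1, N6, N3 carrying a formal plus charge on N6 and a formal minus charge on N3. The other is dimethylcyanamide, `CN(C)[C:8]#[N:4]`, whose cyano group supplies the pair C8 and N4, drawn with a triple bond between them. On the right stands one molecule, `COC(=O)[C@H]1N=NN=C1N(C)C`, with no formal charges.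

Two bonds are new on the product side. C1-C8 forms between the diazo carbon and the cyano carbon, and N3-N4 forms between the end nitrogen of the diazo chain and the cyano nitrogen. No bond breaks outright in the drawing. C1-N6, a double bond on the left, drops to a single bond. C8-N4, a triple bond on the left, drops to a double bond. At C1 sit a methyl ester group and a hydrogen, and on the product side C1 is a ring carbon with four single bonds, drawn as a stereocentre. At C8 sits a dimethylamino group.

A reaction energy here is the product side's energy less the reactant side's, taken between the separate, relaxed molecules of the two sides; energies, geometries and harmonic frequencies alike come from B3LYP-D3(BJ)/def2-SVP, gas phase; the class is one in which two molecules become one. This step's reaction energy is -16.6 kcal/mol in electronic energy and -12.8 kcal/mol with zero-point energy: a correction of +3.8 kcal/mol. Every vibration keeps some energy even at absolute zero, its zero-point energy; two molecules end as one, so free motion has turned into further vibrations, and the product side holds more zero-point energy. Across all classes, over 22,029 computed steps in which two molecules become one (none larger than 28 non-hydrogen atoms), around a median of +4.5 kcal/mol, four in five of the corrections lie from +3.4 kcal/mol to +5.6 kcal/mol; a step of an unknown class can go by this: add 4.5 kcal/mol to its electronic reaction energy, give or take 1.1 kcal/mol. That count is mostly of cycloadditions, though, and a whole class of any kind can lie outside its margin. Narrowed to this class (63 counted steps) the median correction is +4.0 kcal/mol and four in five fall between +3.2 kcal/mol and +4.6 kcal/mol; this step's own correction lies inside that range. Knowing the class sharpens the estimate: add 4.0 kcal/mol to the electronic reaction energy of a further step to reach the one with zero-point energy, margin 0.8 kcal/mol (how far that range reaches from its median); the margins told here describe the correction's spread, not the reaction energy's accuracy. On this step, by the count of molecules alone, -16.6 kcal/mol plus 4.5 kcal/mol gives -12.1 kcal/mol, 0.7 kcal/mol from the computed -12.8 kcal/mol: inside the count's margin of 1.1 kcal/mol. Worked with the class's median, -16.6 kcal/mol plus 4.0 kcal/mol comes to -12.6 kcal/mol, 0.2 kcal/mol from the computed -12.8 kcal/mol, inside the class's margin of 0.8 kcal/mol; here the class's rule comes nearer.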